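`CC(C)(C)c1ccc(-[c:4]2[n:3][s:2][c:7](=O)[o:1]2)cc1`

The bonds at stake are C4-O1 and S2-C7 in `CC(C)(C)c1ccc(-[c:4]2[n:3][s:2][c:7](=O)[o:1]2)cc1>>CC(C)(C)c1ccc([C:4]#[N+:3][S-:2])cc1.O=[C:7]=[O:1]`. The step drawn here, read from left to right, is a loss of carbon dioxide from a 1,3,4-oxathiazol-2-one to a nitrile sulfide. The left side is one neutral molecule, and it holds a five-membered ring. Read round from C4, that ring runs C4, N3, S2, C7, O1 and closes back on C4. C7 carries a carbonyl oxygen outside the ring, and that oxygen has no label. C4 carries the aryl group, a benzene ring with a tert-butyl group para to C4. Both C4-O1 and S2-C7 break, and with these two cuts the ring falls into two fragments: C4, N3 and S2 with the aryl group on one, C7 with O1 and the carbonyl oxygen on the other. The right side holds two molecules. One is `O=[C:7]=[O:1]`, carbon dioxide, with C7 at the centre, double-bonded to O1 and to the unlabelled oxygen. C7-O1, a ring bond on the left, is a double bond here. The other is `CC(C)(C)c1ccc([C:4]#[N+:3][S-:2])cc1`, the nitrile sulfide, an open chain of C4, N3 and S2 with the aryl group on C4. C4-N3 is drawn as a triple bond in this chain. N3 carries a formal positive charge and S2 a formal negative charge, and the molecule is neutral overall. No atom pair is joined on the right that was not already joined on the left, and the step makes no new bond between atoms. On the right, S2 has N3 as its single neighbour, and C4 has N3 and the aryl group. Each reaction energy is taken between the separate, relaxed molecules of the two sides; all energies are electronic energies in the gas phase; the geometries come from B3LYP-D3(BJ)/def2-SVP and stay the same at both levels. This step's reaction energy reads 17.1 kcal/mol at M06-2X/def2-TZVP and 21.7 kcal/mol at ωB97M-V/def2-TZVP, a shift of +4.6 kcal/mol. For this class (261 counted steps), the same change of level shifts the reaction energy by +4.7 kcal/mol in the median, by +4.4 kcal/mol to +5.0 kcal/mol in eight of ten; this step, one of those counted, lies inside that span. For a further step of this class, its reaction energy at M06-2X/def2-TZVP plus 4.7 kcal/mol stands for the one at ωB97M-V/def2-TZVP, allowing 0.3 kcal/mol, as far as that span reaches from the median; the margin tells how well the one level can stand in for the other in this class, not how accurate either is. For this step the rule yields 17.1 kcal/mol plus 4.7 kcal/mol, that is 21.8 kcal/mol; at ωB97M-V/def2-TZVP the calculation gives 21.7 kcal/mol; 0.1 kcal/mol apart, inside the margin.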